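`CS[C:9](=[S:1])[O:6][CH2:5][CH2:8]CC#N`

The ring of reacting atoms at the saddle point has six members: S1, C9, O6, C5, C8 and H8. The reaction that has this saddle point is `CS[C:9](=[S:1])[O:6][CH2:5][CH2:8]CC#N>>CS[C:9]([SH:1])=[O:6].N#CC[CH:8]=[CH2:5]`. As drawn, from left to right, this step is a Chugaev elimination.

The one reactant, `CS[C:9](=[S:1])[O:6][CH2:5][CH2:8]CC#N`, is a dithiocarbonate carrying an unbranched chain on oxygen. Its central carbon, C9, bears three heteroatoms as drawn: the sulfur S1 on a double bond, the oxygen O6 on a single bond, and the sulfur of a methylthio group. O6 carries the chain at its methylene carbon C5. C5 bears two hydrogens and is joined to C8. C8 bears H8, a second hydrogen and a cyanomethyl group, which is a methylene carbon ending in the cyano group. Apart from O6 on C5, these two carbons bear no heteroatom. The structures are neutral as drawn, with no formal charge on any atom. The cyano group and the methylthio group take part in none of the bond changes.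

On the hydrogen's side, the H8-C8 bond breaks and the H8-S1 bond forms. On the chain's side, the C5-O6 bond breaks and C8-C5 rises to a double bond. At the central carbon, O6-C9 rises to a double bond and C9-S1 drops to a single bond.

Two molecules result. In `CS[C:9](=[O:6])[SH:1]`, C9 bears a carbonyl oxygen in O6 and a thiol sulfur in S1, beside the methylthio group it already held. The alkene `[CH2:5]=[CH:8]CC#N` has a terminal double bond: C5 is a methylene end, and C8 bears one hydrogen and the cyanomethyl group.

B3LYP-D3(BJ)/def2-SVP, gas phase, for energies, geometries and harmonic frequencies alike; in this class one molecule passes through the saddle point, and both barriers count from the reactant at its lowest located minimum. The energy that vibrations keep at absolute zero, the zero-point energy, differs between starting point and saddle point: that difference is added. In electronic energy 41.0 kcal/mol, with zero-point energy 36.0 kcal/mol: this reaction's correction comes to -5.0 kcal/mol. Over 109 counted reactions of the class: a median of -4.5 kcal/mol, -5.2 kcal/mol to -3.6 kcal/mol for four in five. What to try on a further reaction of the class: take off 4.5 kcal/mol, allow a margin of 0.9 kcal/mol; at least four cases in five stayed inside that. 41.0 kcal/mol less 4.5 kcal/mol leaves 36.5 kcal/mol; computed: 36.0 kcal/mol; the gap, 0.5 kcal/mol, lies inside the margin.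

How often such an estimate holds was counted on some computed cases of the class; for further cases it may hold less often.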